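A: Which bonds change in this cobalt step? `[CoH:1]<-1(<-[C-:4]#[O+])(<-[CH:3]([C@H](C#N)OC(C)=O)=[CH2:6]1)(<-[C-]#[O+])<-[P:5](c1ccccc1)(c1ccccc1)c1ccccc1>>[Co:1](<-[C-]#[O+])(<-[C-:4]#[O+])([CH2:6][CH2:3][C@@H](OC(=O)C)C#N)<-[P:5](c1ccccc1)(c1ccccc1)c1ccccc1`

B: C3-H1 forms while Co1-H1 and Co1-C3 turn into an agostic contact.

A: And what do chemists call such a step?

B: In kind, the step is an insertion of an alkene into a cobalt-hydrogen bond that gives the linear alkyl.

A: What sits on the metal?

B: The ligands on Co1 at the start include triphenylphosphine and two carbon monoxide ligands. Beside them sit H1 and the side-on alkene, whose C6 is a terminal methylene and whose C3 carries a carbon bearing cyano and acetoxy groups.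

A: How are H1 and the alkene placed around the cobalt?

B: At the start the alkene is already lined up with the bond from Co1 to H1. At the start P5 stands opposite H1 on Co1, and at the end it still stands opposite H1.

A: The forecaster had the drawing, the kind of step, the method and a note on the starting form, but no number. It reasoned that insertion asked only for a short slide of H1 from Co1 to C3 while C6 tightened onto the metal, with little motion of heavy atoms. The forecaster judged that the phosphine, a strong donor, loosened and polarised the metal-hydrogen bond, while the carbon monoxide ligands kept the metal receptive to the developing alkyl. It reasoned that the electron-withdrawing cyano and acetoxy groups held the alkene firmly, which cost a little, yet also made C3 somewhat more receptive to hydride. It expected a further small cost from H1 landing on the more substituted carbon. The forecaster took the product for an unsaturated alkyl helped by an agostic contact, and it pictured the saddle point as a tight, nearly agostic arrangement with H1 still near the metal.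

B: The source of structures and energies is OrbMol v2, a neural network potential; OrbMol v2 approximates ωB97M-V/def2-TZVPD, and a small network taught at that level on similar steps corrected geometries and energies alike. All three points were computed as singlets.

A: What came out for the energies?

B: The zero is the starting form, with gas-phase electronic energy. The path crosses a saddle point 2.9 kcal/mol above the start. A single starting conformer underlies the barrier. On the barrier the forecaster offered 6.0 kcal/mol, which is 3.1 kcal/mol too high. The end lies at 0.0 kcal/mol against the start, which counts as level.

A: Where does the hydrogen stand on its way to the carbon?

B: C3-H1 passes from 1.59 Å in the transition state to 1.21 Å in the product form. On C3-H1 at the transition state the forecaster gave 1.70 Å, which is 0.11 Å too long.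

A: And on the cobalt side of that hydrogen?

B: Co1-H1 moves from 1.47 Å in the reactant form to 1.49 Å at the saddle and to 1.65 Å in the product form. The guess of 1.51 Å for Co1-H1 in the transition state was 0.02 Å too long.

A: What do the alkene carbons do meanwhile?

B: At the transition state Co1-C3 comes to 2.10 Å; it is 2.15 Å in the reactant form and 2.15 Å in the product form. Co1-C6 moves from 2.07 Å at the saddle to 1.96 Å in the product form. At the saddle point C3-C6 measures 1.40 Å; it is 1.37 Å in the reactant form and 1.47 Å in the product form.

A: And the phosphine and the carbonyl at C4?

B: Co1-P5 runs from 2.20 Å through 2.17 Å at the saddle to 2.14 Å. Co1-C4 measures 1.79 Å at the saddle, against 1.77 Å in the reactant form and 1.82 Å in the product form.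

A: What does the end look like around the metal?

B: The drawing omits it, but at the end H1 and C3 are still held by Co1, an agostic contact.

A: What limits these figures?

B: One barrier of the step, forward or back, is near the error of the method. Zero-point energy is not part of the electronic energies, and a hydrogen moves in this step. One arrangement of the ligands was computed. No other reactive group of the molecule was tested. The drawing fixed which carbon ends on cobalt, and the calculation did not choose it.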